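Which bonds have to be made and broken in `Cl[C:5]#[N+:2][O-:9].COC[C:6]#[N:4]>>COC[c:6]1[o:9][n:2][c:5](Cl)[n:4]1`?

The step drawn here, read from left to right, is a 1,3-dipolar cycloaddition of a nitrile oxide to a nitrile.

C5-N4 and O9-C6 are the two bonds to make, and the drawing shows no bond broken outright. On the left stand two molecules. One, `[O-:9][N+:2]#[C:5]Cl`, is chloro nitrile oxide: C5 carries the chlorine and is triply bonded to N2, and N2 is bonded to O9, with a formal plus charge on N2 and a formal minus charge on O9. The other, `COC[C:6]#[N:4]`, is methoxyacetonitrile: C6 is triply bonded to N4 and carries a methylene group joined to a methoxy group. On the right stands one molecule, `COC[c:6]1[n:4][c:5](Cl)[n:2][o:9]1`, with a five-membered ring that runs O9, N2, C5, N4, C6 and back to O9, and it bears no formal charges. C5-N2 and N4-C6, triple on the left, are double bonds in that ring.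

The geometries come from B3LYP-D3(BJ)/def2-SVP and stay the same at both levels; reaction energies are differences between the separate, relaxed molecules of the two sides; all energies are electronic energies in the gas phase.

This step's reaction energy reads -59.6 kcal/mol at B3LYP/def2-SVP and -63.7 kcal/mol at B3LYP-D3(BJ)/def2-SVP; that is a shift of -4.1 kcal/mol.

Over 66 counted steps of this class, the median shift is -4.4 kcal/mol and eight of ten fall between -5.0 kcal/mol and -3.7 kcal/mol; this step is among those counted and lies inside that span.

On a further step of the class, the reaction energy at B3LYP-D3(BJ)/def2-SVP is estimated as the one at B3LYP/def2-SVP less 4.4 kcal/mol, with a margin of 0.7 kcal/mol (how far the span above reaches from its median); what the margin covers is the shift's spread among the counted steps, not the error of either level.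

On this step: -59.6 kcal/mol less 4.4 kcal/mol gives -64.0 kcal/mol; at B3LYP-D3(BJ)/def2-SVP the calculation gives -63.7 kcal/mol; 0.3 kcal/mol apart, inside the margin.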